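In `CC[C:6](=[O:7])/[C:4](F)=[C:3](/C)[O:9][Si:8](C)(C)C>>CC/[C:6]([O:7][Si:8](C)(C)C)=[C:4](\F)[C:3](C)=[O:9]` one bond has to be made, O7-Si8, and one has to be broken, O9-Si8. As drawn, from left to right, this step is a 1,5-shift of a silyl group between the two oxygens of a silyl enol ether of a 1,3-dicarbonyl compound. The reactant `CC[C:6](=[O:7])/[C:4](F)=[C:3](/C)[O:9][Si:8](C)(C)C` is an open chain that holds one carbon-carbon double bond, C4-C3, and one carbonyl group, O7-C6. C3 bears a methyl group and O9, and O9 carries the trimethylsilyl group through Si8, whose other three bonds go to methyl groups. C4, which stands between C3 and C6, bears a fluorine atom. C6 bears an ethyl group and its carbonyl oxygen O7, which has no further substituent. As drawn, C6 and O9 stand cis across the C4-C3 double bond. The five atoms O7, C6, C4, C3 and O9 form an unbroken path from one oxygen to the other, and neither structure carries a formal charge. In the same step, all four bonds along that path change. C6-C4 rises to a double bond and C3-O9 rises to a double bond, while O7-C6 drops to a single bond and C4-C3 drops to a single bond. No carbon-carbon bond forms or breaks. In the product `CC/[C:6]([O:7][Si:8](C)(C)C)=[C:4](\F)[C:3](C)=[O:9]`, O7 bears the trimethylsilyl group, C6 bears that silylated oxygen and the ethyl group, C4 bears fluorine in its new double bond to C6, and C3 is the carbonyl carbon of a methyl ketone. As drawn, O7 and C3 stand cis across the C6-C4 double bond. Counted from the reactant at its lowest located minimum: electronic energies, gas phase, geometries from B3LYP-D3(BJ)/def2-SVP throughout. From B3LYP-D3(BJ)/def2-SVP to ωB97M-V/def2-TZVP this step's barrier goes from 12.5 kcal/mol to 13.0 kcal/mol: by +0.5 kcal/mol. For that change the class's median is +0.1 kcal/mol over 96 steps computed alike; eight of ten lie between -0.4 kcal/mol and +0.6 kcal/mol; this step lies inside that span. The class's median move, +0.1 kcal/mol, is small: what counts on a next step of this class computed alike is the allowance: the barrier at B3LYP-D3(BJ)/def2-SVP with the median added came within 0.5 kcal/mol of the barrier at ωB97M-V/def2-TZVP in eight of ten or more of these steps. For this step the sum is 12.6 kcal/mol and the barrier at ωB97M-V/def2-TZVP 13.0 kcal/mol: 0.4 kcal/mol apart, within the allowance; taken as it is, the barrier at B3LYP-D3(BJ)/def2-SVP misses that at ωB97M-V/def2-TZVP by 0.5 kcal/mol; this step is one of the 96 steps counted.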